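Which bonds change when this azide meets this alkene, and what can be said about the barrier of the step?

Look at what sits on the reacting atoms in the drawing: `CC(C)[N:7]=[N+:9]=[N-:1].NC(=O)[CH:2]=[CH2:4]>>CC(C)[N:7]1[N:9]=[N:1][C@H:2](C(N)=O)[CH2:4]1`. As drawn, from left to right, this step is a 1,3-dipolar cycloaddition of an azide to an alkene.

In the azide, N7 carries an isopropyl group, and the chain of nitrogens runs from N7 through N9 to the terminal N1. N9 bears a formal positive charge and N1 a formal negative charge. The alkene partner is acrylamide: C2 carries the carboxamide group and one hydrogen, and C4 is the methylene end of the double bond. Two bonds form. N7-C4 joins the substituted azide nitrogen to the methylene end, and N1-C2 joins the terminal azide nitrogen to the carbon that bears the carboxamide group. N7-N9 drops to a single bond, and C4-C2 drops to a single bond as well. The product is a five-membered ring in which N9 and N1 bear no formal charge and C2 is a stereocentre as drawn.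

Each barrier stands above the separated molecules; no structure was relaxed in a solvent model: each such model acts on the gas-phase geometries as they are; the level is B3LYP-D3(BJ)/def2-SVP throughout, and the kind of energy is electronic. For this step the calculation gives a barrier of 7.3 kcal/mol in the gas phase and of 9.0 kcal/mol in a conductor-like polarizable continuum model of toluene, and the shift is +1.7 kcal/mol. In the class as counted, 759 steps, this change of medium moves the barrier by +0.9 kcal/mol in the median; +0.4 kcal/mol to +1.6 kcal/mol covers eight of ten steps; this step is one of the counted; it lies above that span. Where a further step of this class comes in, the estimate of the barrier in the conductor-like model of toluene is the value in the gas phase plus 0.9 kcal/mol; the margin on that is 0.7 kcal/mol (so far does the span reach from its median); what the margin covers is the shift's spread among the counted steps, not a model's error; the margin of this class is larger than half of its median shift (0.7 kcal/mol against 0.9 kcal/mol): in eight of ten counted steps the barrier shifts the same way, by +0.4 kcal/mol at one end and +1.6 kcal/mol at the other. This step's barrier by the rule is 7.3 kcal/mol plus 0.9 kcal/mol, which is 8.2 kcal/mol; in the conductor-like model of toluene the calculation finds 9.0 kcal/mol, a distance of 0.8 kcal/mol, outside the margin; the barrier in the gas phase, left as it is, lies 1.7 kcal/mol from the value computed in the conductor-like model of toluene.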